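The forecaster pictured the step as formaldehyde slotting itself into a carbon-carbon bond of the ketone. It reasoned that a ring of only four reacting atoms would be a poor arrangement for shifting an alkyl group, so the barrier should be very high.

What do the structures themselves show? The reactants are `[O:9]=[CH2:6]` and `[H]/N=C(/N)[C:3](=O)[CH2:5]C`, and the product is the single molecule `[H]/N=C(/N)[C:3](=O)[O:9][CH2:6][CH2:5]C`. Between reactants and product, C6-C5 forms, C3-O9 forms and C5-C3 breaks. C6-O9 is drawn double in formaldehyde and single in the product, so it drops to a single bond. The atoms C3, O9, C6 and C5 make up the ring of four.

Did the forecaster see anything that would ease the step? The forecaster thought that the carbonyl carbon beside the amidine group would accept the oxygen fairly readily. It reasoned that the methyl group on the migrating carbon could steady some charge there, and that formaldehyde should be easy to approach. In the forecaster's view none of this would remove the difficulty of the four-membered ring, so the barrier was expected to stay very high.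

Where did the forecaster place the transition state? The forecaster judged the step to be strongly exothermic. It reasoned that all three bond changes would nevertheless have to keep pace within the small ring, so the transition state should be central. The forming carbon-oxygen bond and the breaking carbon-carbon bond were both expected to be stretched to lengths between bonded and unbonded.

What geometry does the calculation give? The saddle point shows 2.17 Å for C6-C5 and 1.76 Å for C3-O9 and 2.02 Å for C5-C3 at the transition state.

How far has each bond changed there? A word on definitions: charges are IAO charges and bond orders are Wiberg bond orders in the IAO basis, at B3LYP-D3(BJ)/def2-SVP on the data set's geometries. The calculation gives C3-O9 with a bond order of 0.44 at the transition state and C5-C3 with a bond order of 0.44. On the two forming bonds: the bond order of C6-C5 at the transition state, 0.34, is smaller than that of C3-O9, 0.44. The formaldehyde bond appears as C6-O9 with a bond order of 1.33 at the transition state. As shares of the change: C6-C5 has made 34% of its change in bond order, C3-O9 has made 40% of its change in bond order, and C5-C3 has made 55% of its change in bond order. On the average: the three forming and breaking bonds have made 43% of their change in bond order on average. The calculation also gives a synchronicity of 0.86 at the transition state.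

How is charge spread over the ring? The calculation finds a charge of 0.41 e on C3 at the transition state and a charge of -0.42 e on O9. On the two remaining ring atoms it finds a charge of -0.34 e on C5 and a charge of 0.12 e on C6.

How high is the barrier? On the convention: unless something else is named, an energy here is an electronic energy at B3LYP-D3/TZVP in the gas phase, and a barrier is counted from the separate reactants, each as the data set optimised it on its own. The energies are the RGD1 data set's own, at B3LYP-D3/TZVP; the set assigned the saddle point to this reaction with a trained classifier and reports no path followed from it at a DFT level; bond orders and charges are ours, at B3LYP-D3(BJ)/def2-SVP on the data set's geometries. The calculation gives a 68.2 kcal/mol barrier in electronic energy at B3LYP-D3/TZVP in the gas phase (above the separate reactants, each as the data set optimised it on its own). For the two sides it gives a -28.8 kcal/mol reaction energy in electronic energy at B3LYP-D3/TZVP in the gas phase (between the molecules of the two sides, each as the data set optimised it on its own). The way back has a reverse barrier in electronic energy at B3LYP-D3/TZVP in the gas phase (above the product as the data set optimised it on its own) that comes to 97.0 kcal/mol.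

What became of the forecast, item by item? On the barrier: the blind forecast of 62.0 kcal/mol for the barrier in electronic energy at B3LYP-D3/TZVP in the gas phase (above the separate reactants, each as the data set optimised it on its own) lies 6.2 kcal/mol under the calculated value. On the forming carbon-oxygen bond: the blind forecast of 1.95 Å for C3-O9 at the transition state is 0.19 Å longer than the calculated value. On the breaking carbon-carbon bond: the forecast of 2.15 Å for C5-C3 is 0.13 Å longer than the calculated value and counts as a hit. On the position of the transition state: the blind forecast that the transition state would be central holds: the transition state is central.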